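`CC(=O)[N-:4]/[N+:5](C)=[N:7]/C.COC(=O)C[C:6]#[CH:8]`

On seeing the structures, the forecaster thought of the acetyl group on N4 straight away. The step in question is `CC(=O)[N-:4]/[N+:5](C)=[N:7]/C.COC(=O)C[C:6]#[CH:8]>>COC(=O)C[C:6]1=[CH:8][N:7](C)[N:5](C)[N:4]1C(C)=O`. The step drawn here, read from left to right, is a 1,3-dipolar cycloaddition of an azimine to an alkyne. Partner A is `C/[N:7]=[N+:5](\C)[N-:4]C(C)=O`, which bears N4, N5 and N7, and partner B is `[CH:8]#[C:6]CC(=O)OC`, which bears C6 and C8.

Start with what the drawing shows. N4 carries the acetyl group, N5 and N7 each carry a methyl group, and N5 stands between the other two nitrogens. Partner A is drawn with a formal minus on N4 and a formal plus on N5. In partner B, C8 is the end of the alkyne and bears its hydrogen, while C6 carries the methylene that leads to the ester group. The bonds that must form are N7-C8 and N4-C6. The drawn product has a five-membered ring of three nitrogens and two carbons: `COC(=O)C[C:6]1=[CH:8][N:7](C)[N:5](C)[N:4]1C(C)=O`. The triple bond between C6 and C8 is drawn double in that ring, and N7-N5 drops to a single bond. The acetyl and ester groups stay outside the ring, and the product holds every atom of both partners.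

The forecaster reasoned that the acetyl group would pull electron density out of N4 and leave it the poorer nucleophilic end of the dipole. It reasoned that N7 would be the more reactive end, with only a methyl group on it and the positive N5 next door. The forecaster expected N7 to pair with the terminal C8. From that pairing one would expect a shorter N7-C8 and a longer N4-C6 at the transition state. The forecaster also thought that the three nitrogens should have a small gap between their frontier orbitals. The built-in charge separation of the dipole was expected to lower the barrier further. The forecaster concluded that the transition state would be central, with the forming bonds still long.

Now the calculation. The path runs in one stage, and the saddle point has a single imaginary frequency of 400i cm-1. How long are the two new bonds when the saddle point is reached? The optimised structure has N7-C8 measuring 1.99 Å at the transition state, and the forecast of 2.15 Å for N7-C8 was 0.16 Å too long. Then comes N4-C6 measuring 2.27 Å. The forecast of 2.38 Å for N4-C6 was 0.11 Å too long, which counts as a hit. For scale, the finished ring has N7-C8 measuring 1.39 Å at the product end of the path and N4-C6 measuring 1.44 Å.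

The next question is how far each bond has got on its way to the product. By bond order is meant the Wiberg bond order in the IAO basis, by charge the IAO charge, at B3LYP-D3(BJ)/def2-SVP. Here the saddle point shows a bond order of 0.42 for N7-C8 at the transition state and a bond order of 0.27 for N4-C6. The bonds already present in the two molecules show a bond order of 1.34 for N7-N5 and a bond order of 2.44 for C8-C6. N7-C8 has covered 37% of the way to its product bond order, and N4-C6 has covered 27% of the way to its product bond order. On average the two forming bonds stand at 32% of their change in bond order. The blind forecast that the transition state would be central does not hold: this is an early transition state.

Two further figures describe how the two new bonds share the motion over the saddle. The same structure has a synchronicity of 0.86 at the transition state. N7-C8 makes up 72% of the stretching of the two forming bonds in the imaginary mode, and N4-C6 makes up 28% of the stretching of the two forming bonds in the imaginary mode.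

That leaves the cost of reaching this structure, the part a synthetic chemist asks about before anything else. Barriers are counted from the complex of the two partners; unless something else is named they are given in electronic energy, in the gas phase, at ωB97M-V/def2-TZVP//B3LYP-D3(BJ)/def2-SVP. What does it take to bend the two molecules into shape, and what comes back once they interact? The 9.2 kcal/mol of electronic energy to distort partner A, the 12.4 kcal/mol of electronic energy to distort partner B and the electronic interaction energy of -16.6 kcal/mol between them add up to the barrier of 5.0 kcal/mol in electronic energy above the separated molecules at B3LYP-D3(BJ)/def2-SVP in the gas phase. The other starting point gives a barrier of 22.0 kcal/mol in electronic energy above the complex of the two partners at B3LYP-D3(BJ)/def2-SVP in the gas phase. Keep basis-set superposition in mind: with a double-zeta basis, partners that sit close use each other's basis functions, so the complex and the saddle point both come out a few kcal/mol too low relative to the separated molecules.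

What does a solvent do to the barrier? Going from the gas phase to the SMD (solvation model based on density) continuum model of toluene at B3LYP-D3(BJ)/def2-SVP, in electronic energy, raises the barrier, counted from the separated molecules, by 2.0 kcal/mol. Going from the gas phase to the SMD (solvation model based on density) continuum model of acetonitrile at B3LYP-D3(BJ)/def2-SVP, in electronic energy, raises the barrier, counted from the separated molecules, by 4.6 kcal/mol.

And the step as a whole, from one end to the other? For the ring closure there is a reaction energy of -42.8 kcal/mol in electronic energy between the minima at the two ends of the path at ωB97M-V/def2-TZVP//B3LYP-D3(BJ)/def2-SVP in the gas phase.

The climb comes last: the step has a barrier of 25.6 kcal/mol in electronic energy above the complex of the two partners at ωB97M-V/def2-TZVP//B3LYP-D3(BJ)/def2-SVP in the gas phase. The blind forecast of 15.0 kcal/mol for the barrier in electronic energy above the complex of the two partners at ωB97M-V/def2-TZVP//B3LYP-D3(BJ)/def2-SVP in the gas phase was 10.6 kcal/mol too low.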